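The left side of the step, `CC(=O)c1ccc(-c2ccc[c:4]([N:5]=[N+:7]=[N-:3])[n:1]2)cc1`, is a pyridine ring with two substituents, one on each carbon flanking the ring nitrogen N1. On C4 sits an azido group, whose chain reads N5, N7, N3 outward from the ring. On the carbon at the other side of N1 sits a phenyl ring, which carries an acetyl group at its para position. The right side of the step is `CC(=O)c1ccc(-c2ccc[c:4]3[n:5][n:7][n:3][n:1]23)cc1`. As drawn, from left to right, this step is an azide-tetrazole ring closure.

The product is a fused bicycle: a five-membered ring of one carbon and four nitrogens shares one edge with the six-membered ring of the former pyridine. The new bond is N1-N3, which joins the terminal nitrogen of the azido group to the ring nitrogen. The drawing marks no bond as broken. In the reactant, N7 bears a formal positive charge and N3 a formal negative charge; the product as drawn bears no formal charges. N1 has two neighbours on the left, C4 and the carbon bearing the aryl group, and three on the right, with N3 as the third. The aryl group therefore stands on a carbon directly bonded to an atom of the new ring. C4-N5 is a single bond on the left and gains double-bond character on the right. Beyond N5 and N1, C4 has one further neighbour, a ring carbon that bears a hydrogen.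

All energies are electronic energies in the gas phase; a reaction energy is the difference between the reactant and the product, each at its lowest located minimum; only the level of the energy changes: the geometries are those of B3LYP-D3(BJ)/def2-SVP. For this step the calculation gives a reaction energy of 3.4 kcal/mol at B3LYP-D3(BJ)/def2-SVP and of -2.6 kcal/mol at ωB97M-V/def2-TZVP; that is a shift of -6.0 kcal/mol; the reaction energy's sign turns between the two levels. In this class, with 401 steps counted, the shift has a median of -5.7 kcal/mol, eight of ten from -6.2 kcal/mol to -5.1 kcal/mol; among those counted, this step lies inside that span. With a further step of this class in hand, take 5.7 kcal/mol off the value at B3LYP-D3(BJ)/def2-SVP, and the result estimates its reaction energy at ωB97M-V/def2-TZVP, give or take 0.6 kcal/mol (how far the span above reaches from its median); the margin tells how well the one level can stand in for the other in this class, not how accurate either is. Applied to this step, the rule turns 3.4 kcal/mol into -2.3 kcal/mol (less 5.7 kcal/mol); at ωB97M-V/def2-TZVP the calculation gives -2.6 kcal/mol, 0.3 kcal/mol away, inside the margin.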